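`s1c(ncc1Cl)NC(N([c:5]1[cH:1][cH:7]c(cc1)S(=O)(C)=O)C[C@@H]1OCCC1)=O.F[C:3](F)F`

The question is what barrier and what C1-C3 distance at the saddle point belong to the step `s1c(ncc1Cl)NC(N([c:5]1[cH:1][cH:7]c(cc1)S(=O)(C)=O)C[C@@H]1OCCC1)=O.F[C:3](F)F>>[C@@H:1]1([C:3](F)(F)F)[CH:7]=C(C=C[C:5]1N(C(=O)Nc1sc(Cl)cn1)C[C@@H]1OCCC1)S(C)(=O)=O`.

The forecaster reasoned that an electrophilic trifluoromethyl radical would add to the ring carbon C1. It reasoned that the step would release energy because a strong carbon-carbon bond would be gained at the cost of part of the aromatic stabilisation. The forecaster judged C1 to be ortho to the urea nitrogen and meta to the methylsulfonyl group. It judged this a favourable position for the radical. The nitrogen lone pair should raise the electron density at C1 and should stabilise the spin landing on C5. The forecaster mistakenly thought that the spin should also delocalise to the carbon bearing the sulfonyl group, but that carbon is meta to C1, and the spin is shared by C5, C7 and the carbon para to C1. The sulfone should withdraw electrons from the ring and should slightly reduce the polar match with the radical, but it should do little harm from the meta position. The forecaster expected some cost from the nitrogen substituent beside C1, and it expected twisting of the urea to limit donation. The forecaster assumed that trifluoromethyl radicals would add to simple arenes with little resistance. Attraction between the radical and this large polar substrate should lower the saddle point in the gas phase. The forecaster inferred a value for the barrier from these points. It reasoned that such a step would have an early transition state, and it expected the forming bond C1-C3 to be long there.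

What happens here is an attack of a small carbon radical on a carbon of a six-membered aromatic ring.

Both geometries and energies were produced by OrbMol v2, which is a neural network potential.

Barriers count from the isolated molecules, in gas-phase electronic energy.

The energy balance of the step comes to a reaction energy of -20.9 kcal/mol between the separated, relaxed molecules of the two sides. For the addition itself, the calculation shows a 4.8 kcal/mol barrier. The blind forecast of 3.0 kcal/mol for the barrier turned out 1.8 kcal/mol too low. The barrier rests on one initial conformer.

Now the geometry. The two ring bonds at the attacked carbon appear as C1-C5 at 1.39 Å at the start of the path and C7-C1 at 1.39 Å at the path's start. The computed saddle point has C1-C5 at 1.42 Å in the transition structure and C7-C1 at 1.41 Å in the transition state. The radical adduct shows C1-C5 measuring 1.51 Å at the product end of the path and C7-C1 at 1.50 Å at the end of the path. The bond that forms measures C1-C3 at 1.54 Å at the product end, and the computed saddle point has C1-C3 at 2.17 Å at the transition state. The guess of 2.32 Å for C1-C3 lay 0.15 Å too long. The potential approximates ωB97M-V in def2-TZVPD. One shift fitted to DFT on steps of this kind raised the energy of the separated reactants by four tenths of a kcal/mol.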